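Question: for the loss of dihydrogen from `C=COC=C(N)N` with closure of a ring, what does the saddle point look like and how high is the barrier?

The forecaster pictured a cyclic group transfer on first seeing the structures. It reasoned that a hydrogen on nitrogen and a hydrogen on the vinyl carbon would leave as a pair while the carbon skeleton closes. The labelled reaction is `C=[CH:8]O[CH:3]=[C:1](N)[NH2:4]>>[H]/[N:4]=[C:1](\N)[CH:3]1O[C:8]1=C.[H][H]`. As drawn, N4-H4 breaks and C8-H8 breaks, H4-H8 forms as the bond of dihydrogen, and C3-C8 forms to close a three-membered ring that holds the ether oxygen and carries an exocyclic methylene group. In the drawn structures C1-C3 drops to a single bond and C1-N4 rises to a double bond.

The forecaster argued that several features would make the step costly. The small ring with its exocyclic methylene group was expected to cost energy along the way. The forecaster thought that a vinylic hydrogen would be tightly bound and poorly stabilised once partly detached. It reasoned that the two hydrogens would start out well apart, so that the vinyloxy chain should have to distort before they could meet. The forecaster assumed that the nitrogen groups on C1 could make the hydrogen on nitrogen protic and the vinyl hydrogen hydridic, and that this would ease the cost only in part. The products were expected to lie well above the reactant. From that the forecaster inferred a late transition state, in which the bond from C8 to its hydrogen would be substantially broken and the bond between the two hydrogens would be close to complete. The forecaster concluded that the barrier would be very high.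

Now the calculation, beginning with geometry. The reacting atoms form a ring of six atoms at the saddle point, which has a single imaginary frequency of 1565i cm-1. The vinyl hydrogen starts from a C8-H8 distance of 1.10 Å at the reactant end of the path, and the optimised saddle point has a C8-H8 distance of 1.51 Å at the transition state. On this length, the forecast of 1.55 Å for C8-H8 came out 0.04 Å too long, which counts as a hit. The bond of dihydrogen comes next: the computed structure shows an H4-H8 distance of 1.00 Å, and the path ends with an H4-H8 distance of 0.76 Å at the product end of the path. The blind forecast of 0.92 Å for H4-H8 at the transition state came out 0.08 Å too short, which counts as a hit. For the two remaining bonds the saddle point gives an N4-H4 distance of 1.33 Å and a C3-C8 distance of 1.54 Å.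

How far has each bond come? A convention is needed here: charges are IAO charges and bond orders are Wiberg bond orders in the IAO basis, at B3LYP-D3(BJ)/def2-SVP. For the ring closure, C3-C8 has covered 85% of the way to its product bond order at the transition state, and for the new bond between the hydrogens, H4-H8 has covered 41% of the way to its product bond order. For the two bonds to hydrogen that are given up, C8-H8 has covered 58% of the way to its product bond order, and N4-H4 has covered 53% of the way to its product bond order. In the reckoning over all of them, on average the four forming and breaking bonds stand at 59% of their change in bond order. As to where the saddle point lies on the path, the blind forecast that the transition state would be late does not hold: the transition state is central.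

The energy remains, and its convention is this: barriers are counted from the minimum at the reactant end of the path; unless something else is named they are given in electronic energy, in the gas phase, at ωB97M-V/def2-TZVP//B3LYP-D3(BJ)/def2-SVP. The climb from `C=COC=C(N)N` to the saddle point comes out as a barrier of 90.6 kcal/mol in electronic energy above the minimum at the reactant end of the path at ωB97M-V/def2-TZVP//B3LYP-D3(BJ)/def2-SVP in the gas phase. Against that value, the blind forecast of 78.0 kcal/mol for the barrier in electronic energy above the minimum at the reactant end of the path at ωB97M-V/def2-TZVP//B3LYP-D3(BJ)/def2-SVP in the gas phase came out 12.6 kcal/mol too low.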